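In `CC[C:4](/[CH:7]=[CH:2]\[CH:9]=[CH:6]\C)=[C:8]=O>>CC[C:4]1=[CH:7][CH:2]=[CH:9][C@@H:6](C)[C:8]1=O` one bond has to be made, C8-C6, and none has to be broken. The step drawn here, read from left to right, is a six-electron ring closure of a dienylketene to a cyclohexa-2,4-dienone. The reactant carries a ketene unit at one end: C8 is doubly bonded to oxygen and to C4, and C4 also bears an ethyl group and the chain that starts at C7. That chain has double bonds at C7-C2 and C9-C6, joined by the single bond C2-C9, and its end, C6, carries a hydrogen and a methyl group. As drawn, C4 and C9 lie cis across C7-C2, and the methyl group lies trans to C2 across C9-C6. Along the step, C4-C7 and C2-C9 each rises to a double bond, while C8-C4, C7-C2 and C9-C6 each drops to a single bond. The product is a six-membered carbon ring closed by C8-C6: C8 is now a ring carbonyl carbon between C4 and C6, and C6 is a stereocentre with its hydrogen and methyl group. The geometries come from B3LYP-D3(BJ)/def2-SVP; the barriers, electronic energies in the gas phase, count from the reactant at its lowest located minimum. -2.6 kcal/mol: by so much this step's barrier moves from B3LYP/def2-SVP, 11.0 kcal/mol, to B3LYP-D3(BJ)/def2-SVP, 8.4 kcal/mol. In its class, 115 steps computed alike, the same change comes to -2.0 kcal/mol in the median and to between -3.6 kcal/mol and -1.0 kcal/mol in eight of ten: this step lies inside that span. A next step of this class computed alike: its barrier at B3LYP/def2-SVP plus the class's median, give or take 1.6 kcal/mol, is what to expect at B3LYP-D3(BJ)/def2-SVP: it held in eight of ten or more of these steps. If nothing is added, this step's barrier at B3LYP/def2-SVP is 2.6 kcal/mol off the one at B3LYP-D3(BJ)/def2-SVP; adding the median gives 9.0 kcal/mol and leaves 0.6 kcal/mol: within the allowance. This step belongs to the 115 steps counted.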